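In `CC(C)[C:7](=[CH2:5])[CH2:6][O:2][S@:9](C)=O>>CC(C)[C:7]([CH2:5][S@@:9](C)(=O)=[O:2])=[CH2:6]`, C5-S9 forms. C6-O2 breaks. As drawn, from left to right, this step is a [2,3] rearrangement of an allyl sulfinate to an allyl sulfone. In the reactant, C7 bears an isopropyl group and belongs to the double bond C5-C7, whose other end, C5, is an unsubstituted methylene carbon. A second methylene carbon, C6, links C7 to O2, and O2 links C6 to S9. S9 has three neighbours in the reactant: O2, a methyl group and a doubly bonded oxygen atom. C5-C7 drops to a single bond, and C7-C6 rises to a double bond. C6 is the unsubstituted methylene end of the product's alkene, and C5 is a methylene carbon between C7 and S9. O2-S9 rises to a double bond. S9 has four neighbours in the product: C5, the methyl group and two doubly bonded oxygen atoms, one of which is O2. At the saddle point, the reacting atoms form a ring of five atoms. The zero of every barrier is the reactant at its lowest located minimum; every barrier here is an electronic energy at B3LYP-D3(BJ)/def2-SVP; the structures are the gas-phase ones throughout, and a solvent model is laid on them in single-point calculations. This step's barrier stands at 31.8 kcal/mol in a conductor-like polarizable continuum model of acetonitrile and at 32.3 kcal/mol in the SMD (solvation model based on density) continuum model of acetonitrile; the shift with the change of model is +0.5 kcal/mol. Looking at all 96 counted steps of this class, the shift of the barrier has +0.5 kcal/mol as its median and +0.3 kcal/mol to +0.9 kcal/mol as the span of eight in ten; this step belongs to those counted and lies within that span. If a further step of this class is in question, add 0.5 kcal/mol to its barrier in the conductor-like model of acetonitrile to estimate the one in the SMD model of acetonitrile, in most cases within 0.4 kcal/mol, the span's greatest distance from the median; the margin speaks of the shift alone and leaves open whether either model is right; the margin of this class is larger than half of its median shift (0.4 kcal/mol against 0.5 kcal/mol): in eight of ten counted steps the barrier shifts the same way, by +0.3 kcal/mol at one end and +0.9 kcal/mol at the other. For the step at hand, 31.8 kcal/mol plus 0.5 kcal/mol gives 32.3 kcal/mol, the very value computed in the SMD model of acetonitrile, to the tenth; without the 0.5 kcal/mol of the rule the gap is 0.5 kcal/mol.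

How often such an estimate holds was counted on some computed cases of the class; for further cases it may hold less often.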